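`Cl[C:8]#[N+:3][O-:6].CN(C)[C:4]#[C:2]C`

Look at what sits on the reacting atoms. In one partner, C8 carries a chlorine and is triple-bonded to N3, and N3 carries O6. The other partner has the triple bond C4-C2, with a dimethylamino group on C4 and a methyl group on C2. Here is the step as drawn: `Cl[C:8]#[N+:3][O-:6].CN(C)[C:4]#[C:2]C>>CN(C)[c:4]1[c:8](Cl)[n:3][o:6][c:2]1C`. As drawn, from left to right, this step is a 1,3-dipolar cycloaddition of a nitrile oxide to an alkyne. Two bonds form, C8-C4 and O6-C2.

What should you expect from the structures alone? The forecaster reasoned that the dimethylamino group pushes electron density from C4 toward C2, which would make C2 the nucleophilic end and C4 the electrophilic one. It reasoned that C8 should be the electrophilic end of the other partner and O6 the nucleophilic end. The forecaster concluded that the path drawn would join like to like. It expected this mismatch to deny the transition state stabilization by charge transfer, so the barrier should stand above that of the opposite orientation. On the reaction energy, the forecaster argued that two triple bonds would give way to two new single bonds and an aromatic heterocycle, and it expected a very strongly downhill step.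

So how high is the barrier? What follows is electronic energy at ωB97M-V/def2-TZVP on geometries from B3LYP-D3(BJ)/def2-SVP in the gas phase, with each barrier counted from the complex of the two partners, wherever nothing else is named. The calculation finds an 18.8 kcal/mol barrier above the complex of the two partners, in electronic energy at ωB97M-V/def2-TZVP//B3LYP-D3(BJ)/def2-SVP in the gas phase. The blind forecast of 16.0 kcal/mol for the barrier in electronic energy above the complex of the two partners at ωB97M-V/def2-TZVP//B3LYP-D3(BJ)/def2-SVP in the gas phase turned out 2.8 kcal/mol too low.

Now keep the saddle point and change the kind of energy. Zero-point energy comes next, and you get an 18.7 kcal/mol barrier above the complex of the two partners, in electronic energy with zero-point energy at ωB97M-V/def2-TZVP//B3LYP-D3(BJ)/def2-SVP in the gas phase. Enthalpy is the next stop, with a 17.6 kcal/mol barrier above the complex of the two partners, in enthalpy at ωB97M-V/def2-TZVP//B3LYP-D3(BJ)/def2-SVP in the gas phase. And free energy? The harmonic treatment yields a 22.1 kcal/mol barrier above the complex of the two partners, in free energy (harmonic, 1 atm) at ωB97M-V/def2-TZVP//B3LYP-D3(BJ)/def2-SVP in the gas phase. The treatment of low modes after Grimme gives each vibration an entropy between that of a harmonic oscillator and that of a free rotor, closer to the rotor the softer the vibration, while zero-point energy and enthalpy stay harmonic. Treated this way, the step shows a 20.7 kcal/mol barrier above the complex of the two partners, in free energy (low modes after Grimme, 1 atm) at ωB97M-V/def2-TZVP//B3LYP-D3(BJ)/def2-SVP in the gas phase. Switch the standard state and you read a 22.1 kcal/mol barrier above the complex of the two partners, in free energy (harmonic, 1 M) at ωB97M-V/def2-TZVP//B3LYP-D3(BJ)/def2-SVP in the gas phase, and then a 20.7 kcal/mol barrier above the complex of the two partners, in free energy (low modes after Grimme, 1 M) at ωB97M-V/def2-TZVP//B3LYP-D3(BJ)/def2-SVP in the gas phase.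

What about the method itself? Level after level on the same structures (the saddle point and the minima on both sides, from B3LYP-D3(BJ)/def2-SVP), the barrier in electronic energy above the complex of the two partners in the gas phase reads 15.5 kcal/mol at B3LYP-D3(BJ)/def2-SVP, 15.8 kcal/mol at B3LYP-D3(BJ)/def2-TZVP, 18.5 kcal/mol at M06-2X/6-31G(d), 22.3 kcal/mol at M06-2X/def2-TZVP and 18.8 kcal/mol at ωB97M-V/def2-TZVP. Take these one at a time. In electronic energy in the gas phase, the change from B3LYP-D3(BJ)/def2-SVP to B3LYP-D3(BJ)/def2-TZVP//B3LYP-D3(BJ)/def2-SVP moves the barrier, counted from the complex of the two partners, by 0.3 kcal/mol: the two values count as about the same. Next, in electronic energy in the gas phase, the change from B3LYP-D3(BJ)/def2-SVP to M06-2X/6-31G(d)//B3LYP-D3(BJ)/def2-SVP raises the barrier, counted from the complex of the two partners, by 3.0 kcal/mol. Finally, in electronic energy in the gas phase, the change from B3LYP-D3(BJ)/def2-SVP to M06-2X/def2-TZVP//B3LYP-D3(BJ)/def2-SVP raises the barrier, counted from the complex of the two partners, by 6.8 kcal/mol.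

Where does the step lead? The path shows a reaction energy that comes to -84.5 kcal/mol between the minima at the two ends of the path, in electronic energy at B3LYP-D3(BJ)/def2-SVP in the gas phase. The calculation returns a reaction energy that comes to -92.4 kcal/mol between the minima at the two ends of the path, in electronic energy at ωB97M-V/def2-TZVP//B3LYP-D3(BJ)/def2-SVP in the gas phase. The blind forecast of -75.0 kcal/mol for the reaction energy in electronic energy between the minima at the two ends of the path at ωB97M-V/def2-TZVP//B3LYP-D3(BJ)/def2-SVP in the gas phase turned out 17.4 kcal/mol too high.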